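The forecaster had a drawing to work from and no number at all. It could see the atoms, the ring, the bonds that change, the level and the medium. It could see no length, no energy and no charge.

Here is the step as drawn: `COC(=O)[C:9]1=[C:1](COC(C)=O)[O:10][C:6](=[O:3])[C:8]1=[O:2]>>COC(=O)[C:9]([C:1](COC(C)=O)=[O:10])=[C:8]=[O:2].[C-:6]#[O+:3]`.

The step drawn here, read from left to right, is a loss of carbon monoxide from a furan-2,3-dione to an alpha-oxoketene.

Start with the left side, the way you would read any starting material. The ring has five atoms: C9, C1, O10, C6 and C8. C9 and C1 are joined by a double bond. C1 carries the acetoxymethyl group and C9 carries the methyl ester. C6 and C8 are neighbouring carbonyl carbons, with O3 on C6 and O2 on C8, and O10 bridges C1 and C6.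

Now the right side. O10-C6 and C6-C8 break, C6-O3 rises to a triple bond, and C6 leaves the ring with O3 as carbon monoxide, `[C-]#[O+]`. What stays behind is the open chain `COC(=O)[C:9](=[C:8]=[O:2])[C:1](=[O:10])COC(C)=O`. O10-C1 rises to a double bond, which leaves O10 as a ketone oxygen on C1. C9-C1 drops to a single bond. C8-C9 rises to a double bond, and C8 becomes the central carbon of the ketene, still holding O2. The acetoxymethyl group and the methyl ester appear unchanged in the product.

The forecaster reasoned that C6-C8 was the weaker of the two breaking bonds, since it joined two electron-poor centres. It reasoned that O2 sliding into the ketene would assist that cleavage. C6-C8 should therefore be the more stretched of the pair at the transition state. O10-C6 should stretch less, because C6 would still draw donation from O10 until late on the path. The forecaster thought the barrier should be one that heating could reach. The forecaster pictured one bond advanced and the other lagging, and it concluded that the transition state would sit in the middle of the path.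

Three questions then stand for the calculation: how high is the climb, how far do the two ring bonds stretch, and where on the path does the transition state lie?

Energy comes next. What follows is free energy (low modes after Grimme, 1 M) at ωB97M-V/def2-TZVP on geometries from B3LYP-D3(BJ)/def2-SVP in the gas phase wherever nothing else is named, with each barrier counted from the minimum at the reactant end of the path.

The climb comes out as a barrier in free energy (low modes after Grimme, 1 M) above the minimum at the reactant end of the path at ωB97M-V/def2-TZVP//B3LYP-D3(BJ)/def2-SVP in the gas phase that comes to 21.7 kcal/mol. The blind forecast of 32.0 kcal/mol for the barrier in free energy (low modes after Grimme, 1 M) above the minimum at the reactant end of the path at ωB97M-V/def2-TZVP//B3LYP-D3(BJ)/def2-SVP in the gas phase was 10.3 kcal/mol too high. Across the whole step the calculation has a 1.6 kcal/mol reaction energy in free energy (low modes after Grimme, 1 M) between the minima at the two ends of the path at ωB97M-V/def2-TZVP//B3LYP-D3(BJ)/def2-SVP in the gas phase.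

Back to the ring and the two bonds that open it. On the oxygen side of C6 the path goes from O10-C6 at 1.40 Å at the reactant end of the path to O10-C6 at 2.09 Å at the transition state. The forecast of 1.66 Å for O10-C6 was 0.43 Å too short. On the carbon side of C6 the path goes from C6-C8 at 1.56 Å at the reactant end of the path to C6-C8 at 2.11 Å at the transition state. The forecast of 2.05 Å for C6-C8 was 0.06 Å too short, which counts as a hit. The guess that C6-C8 would be the more stretched of the pair does not hold: O10-C6 has lengthened more.

Lengths tell you where the atoms are, and the electrons need their own look. By bond order is meant the Wiberg bond order in the IAO basis, by charge the IAO charge, at B3LYP-D3(BJ)/def2-SVP. The two breaking bonds stand at an O10-C6 bond order of 0.23 at the transition state and a C6-C8 bond order of 0.34. The bonds that take over in the chain show an O10-C1 bond order of 1.66 and a C8-C9 bond order of 1.37. Elsewhere in the structure the calculation has a C9-C1 bond order of 1.13, a C8-O2 bond order of 2.02 and a C6-O3 bond order of 2.41.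

The charges on the two carbons that part company are worth a glance too. The carbon that leaves passes from C6 with a charge of 0.47 e at the reactant end of the path to C6 with a charge of 0.27 e at the transition state. The ketene carbon passes from C8 with a charge of 0.30 e at the reactant end of the path to C8 with a charge of 0.45 e at the transition state.

What does the route itself look like? The path has a single stage. Along the path O10-C6 changes before C6-C8. The optimised structure has a synchronicity of 0.89 at the transition state. At the transition state, C6-C8 is less advanced than O10-C6.

How far have the bonds come by then? O10-C6 has covered 77% of the way to its product bond order at the transition state. C6-C8 has covered 61% of the way to its product bond order. The two breaking bonds have made 69% of their change in bond order on average. The blind forecast that the transition state would be central does not hold: the transition state is late.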